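How do I read this step from its structures, bond by bond, and what does it come to?

Start with the step as drawn: `C[C@@H:1]1[CH:9]=[C:2](C(F)(F)F)[CH2:7][O:5][C:4]1=O>>C/[CH:1]=[CH:9]\[C:2](C(F)(F)F)=[CH2:7].O=[C:4]=[O:5]`.

As drawn, from left to right, this step is a retro-hetero-Diels-Alder loss of carbon dioxide from a 3,6-dihydro-2-pyranone to a diene.

Look at what sits on the reacting atoms. C1 carries a methyl group and a hydrogen, and it is the one stereocentre of the reactant. C2 carries the trifluoromethyl group, C7 is a methylene carbon, and C9 bears one hydrogen. C4 is the carbonyl carbon of an ester group whose second oxygen, O5, lies in the ring. The reactant is a single molecule, a six-membered cyclic ester.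

The product side holds two molecules: an open-chain diene whose two double bonds run over C1, C9, C2 and C7, and carbon dioxide, which contains C4, O5 and the carbonyl oxygen. Two bonds break: C1-C4 and C7-O5. These two breaks cut the ring in two places and free C4 with both its oxygens. No bond joins two atoms that were apart in the reactant. C1-C9 rises to a double bond, and C2-C7 rises to a double bond. C9-C2 drops to a single bond. O5-C4 rises to a double bond. The new C1-C9 double bond is drawn cis: the methyl group and C2 lie on one side of it. The stereocentre is gone, and C1 is now a double-bond carbon with one hydrogen.

The level is B3LYP-D3(BJ)/def2-SVP in the gas phase, for geometries and harmonic frequencies too; in this class one molecule becomes two; both reaction energies are taken between the separate, relaxed molecules of the two sides, the reactant side's energy being taken off the product side's; 298.15 K, every species an ideal gas at 1 atm. This step has an electronic reaction energy of 3.4 kcal/mol; in free energy it stands at -11.4 kcal/mol: a correction of -14.8 kcal/mol. By itself the entropy term is -12.3 kcal/mol: each of the two products has translation and rotation of its own, where the one reactant had a single share; zero-point energy and thermal enthalpy make up the other -2.5 kcal/mol of the correction. Over all 8,144 computed steps in which one molecule becomes two, whatever their class, none larger than 24 non-hydrogen atoms, -15.1 kcal/mol is the median correction, and from -17.1 kcal/mol to -13.3 kcal/mol lie four in five; where no class is known, take 15.1 kcal/mol off the electronic reaction energy and keep a margin of 2.0 kcal/mol. The margin is too narrow for some kinds of splitting, though, which take off about 18 kcal/mol. In this class by itself 492 steps are counted: a median correction of -14.5 kcal/mol, with four in five from -15.2 kcal/mol to -13.7 kcal/mol; this step lies inside that range. On a further step of the class the estimate of the reaction energy in free energy is its electronic reaction energy less 14.5 kcal/mol, give or take 0.8 kcal/mol, as far as that range reaches from the median; neither margin says how accurate a reaction energy is at this level: each measures the spread of the correction. Worked on this step, the rule by the count of molecules gives -11.7 kcal/mol; computed: -11.4 kcal/mol; 0.3 kcal/mol apart, inside the count's margin of 2.0 kcal/mol. The class's rule yields 3.4 kcal/mol less 14.5 kcal/mol, that is -11.1 kcal/mol, and leaves 0.3 kcal/mol to the computed -11.4 kcal/mol: inside the class's margin of 0.8 kcal/mol; here the two rules come equally near.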